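One bond has to break in `N#C[C:4]1(C#N)[CH2:8][N:9]1c1cccc(C(F)(F)F)c1>>N#C[C-:4](C#N)[N+:9](c1cccc(C(F)(F)F)c1)=[CH2:8]`, and that is C4-C8; the drawing marks no new bond between atoms that were apart. On the left, C4, C8 and N9 make up a three-membered ring. C4 bears two cyano groups, C8 is a methylene carbon, and N9 bears an aryl ring with a trifluoromethyl group meta to the point of attachment. On the right the three-membered ring is open: N9-C8 rises to a double bond, N9 carries a formal positive charge and C4 a formal negative charge, and the nitrogen stays joined to both carbons. The step drawn here, read from left to right, is a ring opening of an aziridine to an azomethine ylide.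

The saddle point of this step and the minima on both sides were optimised at B3LYP-D3(BJ)/def2-SVP; every other level named below is a single point on those geometries. Three questions are open. How high does the saddle point stand above the three-membered ring? How far does that number differ from level to level? Does the open form lie above or below the three-membered ring at each level?

Barriers are counted from the reactant at its lowest located minimum; unless something else is named they are given in electronic energy, in the gas phase, at B3LYP-D3(BJ)/def2-SVP. The first comparison keeps the basis set of the geometry's own level. Set against B3LYP-D3(BJ)/def2-SVP, B3LYP/def2-SVP//B3LYP-D3(BJ)/def2-SVP moves the barrier, counted from the reactant at its lowest located minimum, by 0.4 kcal/mol, which counts as about the same, both in electronic energy in the gas phase. Next the basis set changes while the functional stays. Set against B3LYP-D3(BJ)/def2-SVP, B3LYP-D3(BJ)/def2-TZVP//B3LYP-D3(BJ)/def2-SVP moves the barrier, counted from the reactant at its lowest located minimum, by 0.6 kcal/mol, which counts as about the same, both in electronic energy in the gas phase. Then comes a second functional, with a first basis set of its own. Set against B3LYP-D3(BJ)/def2-SVP, M06-2X/6-311+G(d,p)//B3LYP-D3(BJ)/def2-SVP raises the barrier, counted from the reactant at its lowest located minimum, by 8.2 kcal/mol, both in electronic energy in the gas phase. This second functional with a further basis set completes the series. Set against B3LYP-D3(BJ)/def2-SVP, M06-2X/def2-TZVP//B3LYP-D3(BJ)/def2-SVP raises the barrier, counted from the reactant at its lowest located minimum, by 8.3 kcal/mol, both in electronic energy in the gas phase.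

With the shifts told, the barriers themselves come in the same order of levels, the geometry's own level at the head. The barrier in electronic energy above the reactant at its lowest located minimum in the gas phase, always with the saddle point and the minima on both sides as optimised at B3LYP-D3(BJ)/def2-SVP, comes to 24.9 kcal/mol at B3LYP-D3(BJ)/def2-SVP, 24.5 kcal/mol at B3LYP/def2-SVP, 25.5 kcal/mol at B3LYP-D3(BJ)/def2-TZVP, 33.1 kcal/mol at M06-2X/6-311+G(d,p) and 33.3 kcal/mol at M06-2X/def2-TZVP.

The last question concerns the two ends of the step, the closed ring and the open form. Between them the calculation arrives at a reaction energy of -0.2 kcal/mol in electronic energy between the separate, relaxed molecules of the two sides at B3LYP-D3(BJ)/def2-SVP in the gas phase. Next in the same order of levels stands a reaction energy of 0.7 kcal/mol in electronic energy between the separate, relaxed molecules of the two sides at B3LYP/def2-SVP//B3LYP-D3(BJ)/def2-SVP in the gas phase. Third comes a reaction energy of -0.9 kcal/mol in electronic energy between the separate, relaxed molecules of the two sides at B3LYP-D3(BJ)/def2-TZVP//B3LYP-D3(BJ)/def2-SVP in the gas phase. Fourth comes a reaction energy of 8.0 kcal/mol in electronic energy between the separate, relaxed molecules of the two sides at M06-2X/6-311+G(d,p)//B3LYP-D3(BJ)/def2-SVP in the gas phase. Last in the order stands a reaction energy of 7.5 kcal/mol in electronic energy between the separate, relaxed molecules of the two sides at M06-2X/def2-TZVP//B3LYP-D3(BJ)/def2-SVP in the gas phase.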